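`C=C/[CH:3]=[N+:7](/C)[O-:1].FC(F)(F)OC[C:5]#[CH:4]>>C=C[C@H:3]1[N:7](C)[O:1][CH:4]=[C:5]1COC(F)(F)F`

`C/[CH:3]=[N+:7](/C)[O-:1].FC(F)(F)OC[C:5]#[CH:4]>>C[C@H:3]1[N:7](C)[O:1][CH:4]=[C:5]1COC(F)(F)F`

As drawn, from left to right, either reaction is a 1,3-dipolar cycloaddition of a nitrone to an alkyne.

Same in both the vinyl member and the methyl member: the alkyne and the nitrone core. The alkyne is terminal: C4 carries a hydrogen, and C5 carries a methylene linked through oxygen to a trifluoromethyl group. In the nitrone core, C3-N7 is a carbon-nitrogen double bond. N7 is formally positive and bears a methyl group and O1, which is formally negative. C3 carries one hydrogen.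

Two bonds form in each reaction: C3-C5 and O1-C4. No bond breaks as drawn. C3-N7 drops to a single bond, and C5-C4 drops from a triple to a double bond.

The one changed group sits on C3, an atom of the new bond C3-C5: a vinyl group in the vinyl member, a methyl group in the methyl member.

Each product is a neutral ring of five atoms, running N7, O1, C4, C5, C3 and back to N7, with a double bond between C4 and C5. C5 keeps its side chain and N7 its methyl group. C3 is now a stereocentre holding a hydrogen and the changed group. In the vinyl member's product, the vinyl group stands intact.

Both members' barriers are counted from the separated molecules; the numbers compared are electronic energies in the gas phase; no structure is optimised anew for either level: the geometries are those of B3LYP-D3(BJ)/def2-SVP; a gap is called only where it is larger than 1.0 kcal/mol.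

At B3LYP/def2-SVP, the vinyl member has a barrier of 14.7 kcal/mol and the methyl member one of 13.3 kcal/mol; the gap is 1.4 kcal/mol, and the lower barrier is the methyl member's.

The vinyl member's barrier stands at 5.6 kcal/mol and the methyl member's at 4.9 kcal/mol at B3LYP-D3(BJ)/def2-SVP: 0.7 kcal/mol apart, and so too close to call.

With the change of level the vinyl member's barrier moves by -9.1 kcal/mol and the methyl member's by -8.4 kcal/mol; the methyl member's barrier less the vinyl member's makes a gap of -1.4 kcal/mol before the change and of -0.7 kcal/mol after, a move of 0.7 kcal/mol.

Among 334 counted pairs that 339 reactions of the class form, by size, the median move is 7.4 kcal/mol for a barrier and 0.6 kcal/mol for a gap, and eight gaps of ten move by 1.1 kcal/mol or less; of the 221 pairs whose gap is called at B3LYP/def2-SVP, the order at B3LYP-D3(BJ)/def2-SVP is the same in 190, the reverse in 2 and too close to call in 29; this pair is among those counted.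

Where a further pair of the class comes in, carry the gap over from B3LYP/def2-SVP to B3LYP-D3(BJ)/def2-SVP unchanged and allow 1.1 kcal/mol, which covers eight cases of ten; against a gap's 0.6 kcal/mol, a barrier's own median move is 7.4 kcal/mol: twice as much or more; how true either level is lies outside these numbers.

Here the gap moves by 0.7 kcal/mol, which is within the allowance of 1.1 kcal/mol; and the order that is called at B3LYP/def2-SVP cannot be called at B3LYP-D3(BJ)/def2-SVP.

How often such an estimate holds was counted on some computed cases of the class; for further cases it may hold less often.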